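Let us start with the bonds in `Cl[c:9]1nc[cH:3][n:6][n:2]1.CC(C)(C1CC1)[C:8]#[CH:5]>>CC(C)(C1CC1)[c:8]1[c:9](Cl)nc[cH:3][cH:5]1.[N:6]#[N:2]`: C9-C8 and C3-C5 form, and C9-N2 and N6-C3 break. `Cl[c:9]1nc[cH:3][n:6][n:2]1` is a six-membered ring. In it C9 carries the chlorine and stands beside N2, N2 is bonded to N6, and N6 is bonded to C3. The partner `[CH:5]#[C:8]C(C)(C)C1CC1` is a terminal alkyne: C5 carries the hydrogen, and C8 carries a quaternary carbon with two methyl groups and a cyclopropyl ring. N2 and N6 stay joined and leave the ring as dinitrogen, and C8-C5, a triple bond in the alkyne, ends as a ring bond of `CC(C)(c1cccnc1Cl)C1CC1`.

The step drawn here, read from left to right, is a Diels-Alder reaction of a triazine or pyridazine with an alkyne in which dinitrogen leaves in the same kinetic step. From the saddle point the path followed at this level leads down to the aromatic ring and dinitrogen and passes the bicyclic adduct's geometry without stopping at a minimum.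

What we want on the board now is a height. How high is that saddle point? From which zero do we count it? What do other levels make of the same structures, and what does a solvent continuum do to the number?

To quote any height we have to fix the convention: unless something else is named, barriers are counted from the separated molecules and given in electronic energy, in the gas phase, at ωB97M-V/def2-TZVP//B3LYP-D3(BJ)/def2-SVP. On that footing the saddle point carries a 29.8 kcal/mol barrier at ωB97M-V/def2-TZVP//B3LYP-D3(BJ)/def2-SVP in the gas phase, in electronic energy, above the separated molecules. The reactant end of the path is a minimum of its own, the complex of the two partners. From that minimum we write down a 34.2 kcal/mol barrier at ωB97M-V/def2-TZVP//B3LYP-D3(BJ)/def2-SVP in the gas phase, in electronic energy, above the complex of the two partners. How far apart do the two zeros lie at the level of the geometries? Counted from the complex of the two partners the barrier in electronic energy at B3LYP-D3(BJ)/def2-SVP in the gas phase is 7.0 kcal/mol higher than counted from the separated molecules. The depth of the complex is no sharp number here: in a double-zeta basis close partners borrow each other's basis functions, and that lowers both the complex and the transition state by a few kcal/mol against the separated molecules.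

Now we leave the starting point alone and turn to the level of theory. The structures stay as they are, and only the energy evaluation changes. Keeping the structures of the saddle point and of the minima on both sides as B3LYP-D3(BJ)/def2-SVP gave them, the barrier in electronic energy above the separated molecules in the gas phase is 23.2 kcal/mol at B3LYP-D3(BJ)/def2-SVP, 20.6 kcal/mol at PBE0-D3(BJ)/def2-SVP, 31.8 kcal/mol at ωB97X-D/def2-TZVP and 29.8 kcal/mol at ωB97M-V/def2-TZVP. Set against the level of the geometries, from B3LYP-D3(BJ)/def2-SVP to PBE0-D3(BJ)/def2-SVP//B3LYP-D3(BJ)/def2-SVP the barrier, counted from the separated molecules, falls by 2.6 kcal/mol; both barriers are in electronic energy in the gas phase. Turning to the next method, from B3LYP-D3(BJ)/def2-SVP to ωB97X-D/def2-TZVP//B3LYP-D3(BJ)/def2-SVP the barrier, counted from the separated molecules, rises by 8.6 kcal/mol; both barriers are in electronic energy in the gas phase.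

Last comes the medium, two solvents with two continuum models each. The barrier, counted from the separated molecules, moves by 0.6 kcal/mol on the way from the gas phase into a conductor-like polarizable continuum model of acetonitrile, at B3LYP-D3(BJ)/def2-SVP, in electronic energy: the two values count as about the same. Next, the barrier, counted from the separated molecules, rises by 1.3 kcal/mol on the way from the gas phase into the SMD (solvation model based on density) continuum model of acetonitrile, at B3LYP-D3(BJ)/def2-SVP, in electronic energy. Then we change the solvent: the barrier, counted from the separated molecules, moves by 0.5 kcal/mol on the way from the gas phase into a conductor-like polarizable continuum model of toluene, at B3LYP-D3(BJ)/def2-SVP, in electronic energy: the two values count as about the same. And the barrier, counted from the separated molecules, rises by 1.7 kcal/mol on the way from the gas phase into the SMD (solvation model based on density) continuum model of toluene, at B3LYP-D3(BJ)/def2-SVP, in electronic energy.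

Where does the step lead? The path ends with a -91.4 kcal/mol reaction energy at B3LYP-D3(BJ)/def2-SVP in the gas phase, in electronic energy, between the minima at the two ends of the path. The step has a -93.3 kcal/mol reaction energy at ωB97M-V/def2-TZVP//B3LYP-D3(BJ)/def2-SVP in the gas phase, in electronic energy, between the minima at the two ends of the path.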